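Notes on this one, for later. Start at the reactant end of the path, with the two molecules as drawn: `O=C=CC(=O)c1ccccc1F` and `CC#CC`. The whole step, with labels on the reacting atoms: `Fc1ccccc1[C:6]([CH:1]=[C:9]=[O:5])=[O:3].C[C:10]#[C:4]C>>C[c:10]1[o:3][c:6](-c2ccccc2F)[cH:1][c:9](=[O:5])[c:4]1C`. The step drawn here, read from left to right, is a [4+2] cycloaddition of an alpha-oxoketene with an alkyne to a 4H-pyran-4-one.

Reading the left-hand molecule along its chain: the fluorinated benzene ring hangs on C6, C6 carries O3 as a carbonyl oxygen and has a single bond to C1, C1 has one hydrogen and a double bond to C9, and C9 has a double bond to O5. So O3, C6, C1 and C9 make an open chain with O3 and C9 at its two ends. In the alkyne, C10 and C4 share the triple bond, and each has one methyl group.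

The product `Cc1oc(-c2ccccc2F)cc(=O)c1C` has a six-membered ring. Going round it in the labelled form `C[c:10]1[o:3][c:6](-c2ccccc2F)[cH:1][c:9](=[O:5])[c:4]1C`: O3, C6, C1, C9, C4, C10, and back to O3. Two bonds form, O3-C10 and C9-C4, and these two close the ring. C6-C1 rises to a double bond, O3-C6 drops to a single bond, C1-C9 drops to a single bond, and C10-C4 drops from a triple to a double bond. O5 stays on C9 as the ring's ketone oxygen.

Two conventions for what comes next. The level is B3LYP-D3(BJ)/def2-SVP in the gas phase and the energies are given in electronic energy, unless something else is named; a barrier is counted from the complex of the two partners. By bond order is meant the Wiberg bond order in the IAO basis, by charge the IAO charge.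

The atoms to look at are O3 and C10, then C9 and C4. At 1% of the stretch of the path in which the bonds change the electronic energy at B3LYP-D3(BJ)/def2-SVP in the gas phase is 13.8 kcal/mol above the complex of the two partners, with O3-C10 at 2.57 Å (bond order 0.02), C9-C4 at 2.46 Å (0.09).

Where on the way does the transition state lie? The transition state comes at 35% of the stretch of the path in which the bonds change.

How high is that saddle point? Computed, the climb comes out as a barrier in electronic energy above the complex of the two partners at B3LYP-D3(BJ)/def2-SVP in the gas phase that comes to 21.8 kcal/mol. Next to it stands a barrier in electronic energy above the complex of the two partners at ωB97M-V/def2-TZVP//B3LYP-D3(BJ)/def2-SVP in the gas phase that comes to 26.8 kcal/mol.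

How much of their change in bond order have the two forming bonds made at the saddle point? The two forming bonds have made 27% of their change in bond order at the transition state, on average: by that measure (under 40% early, over 60% late) it is early; where it lies on the way, in per cent of the stretch, is another measure.

Do O3-C10 and C9-C4 change together or one after the other? Along the path C9-C4 changes before O3-C10. Taking each bond on its own, C9-C4 is half changed at 38% of the stretch of the path in which the bonds change, and O3-C10 is half changed at 67% of that stretch. The path has a single stage.

Look again at O3 and C10, and at C9 and C4, past the transition state. At 75% of the stretch of the path in which the bonds change the electronic energy at B3LYP-D3(BJ)/def2-SVP in the gas phase is 4.8 kcal/mol above the complex of the two partners, with O3-C10 at 1.84 Å (bond order 0.66), C9-C4 at 1.54 Å (0.91). At 75% of that stretch the path is not yet at its end: the energy there lies 57.5 kcal/mol above the minimum at the product end of the path. The calculation gives a reaction energy of -52.7 kcal/mol in electronic energy between the minima at the two ends of the path at B3LYP-D3(BJ)/def2-SVP in the gas phase.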